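How high is the barrier of the step `CC[N-:5]/[N+:2](C)=[N:4]/C.CO[C:8]#[CH:7]>>CC[N:5]1[N:2](C)[N:4](C)[C:8](OC)=[CH:7]1`, and what does its transition state look like?

The forecaster could see the structures, the bonds that change, the level and the medium. It had no number of the calculation.

The step drawn here, read from left to right, is a 1,3-dipolar cycloaddition of an azimine to an alkyne.

Partner A is `CC[N-:5]/[N+:2](C)=[N:4]/C`, which bears N2, N4 and N5, and partner B is `[CH:7]#[C:8]OC`, which bears C7 and C8.

The drawing gives the starting points. In partner A, N5 carries an ethyl group and a formal negative charge, N2 carries a methyl group and a formal positive charge, and N4 carries a methyl group and a double bond to N2. In partner B, C8 carries a methoxy group, C7 carries a hydrogen, and a triple bond joins them. N4-C8 and N5-C7 form, and the three nitrogens and two carbons close a five-membered ring. N4-N2 drops to a single bond. In the product, a double bond joins C7 and C8.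

The forecaster reasoned that the methoxy group leaves C8 relatively electron-poor. It pictured N4 and N5 as two nucleophilic termini and C8 as the one good acceptor. It expected the N4-C8 contact to be the stronger one and the N5-C7 contact to be the weaker one, so the N4-C8 distance should stand well inside the N5-C7 distance. The forecaster judged the charged dipole and the donor-activated alkyne to be a very reactive pair. It expected a strongly exothermic step with a low barrier. It also expected an early saddle point with long forming bonds.

Now to the calculation, beginning with the geometry. The optimised saddle point has N4-C8 measuring 2.11 Å at the transition state, and the forecast of 2.10 Å for N4-C8 was 0.01 Å too short, which counts as a hit. The other new contact appears there with N5-C7 measuring 2.30 Å. The forecast of 2.50 Å for N5-C7 was 0.20 Å too long. For scale, the product structure has N4-C8 measuring 1.41 Å at the product end of the path and N5-C7 measuring 1.44 Å.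

The energies come next, and unless something else is named, an energy here is an electronic energy at ωB97M-V/def2-TZVP on geometries from B3LYP-D3(BJ)/def2-SVP in the gas phase, and a barrier is counted from the separated molecules. Between the two sides of the step lies a -63.3 kcal/mol reaction energy in electronic energy between the separate, relaxed molecules of the two sides at ωB97M-V/def2-TZVP//B3LYP-D3(BJ)/def2-SVP in the gas phase.

The frontier orbitals of the separate molecules are the next question. Partner A brings the HOMO of partner A at -5.3 eV at B3LYP-D3(BJ)/def2-SVP and the LUMO of partner A at -0.7 eV at B3LYP-D3(BJ)/def2-SVP. Partner B brings the HOMO of partner B at -6.6 eV at B3LYP-D3(BJ)/def2-SVP and the LUMO of partner B at 1.3 eV at B3LYP-D3(BJ)/def2-SVP. The gap from the HOMO of partner B to the LUMO of partner A at B3LYP-D3(BJ)/def2-SVP, 5.9 eV, is smaller than the gap from the HOMO of partner A to the LUMO of partner B at B3LYP-D3(BJ)/def2-SVP, 6.7 eV.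

The climb can be split up by partner. The 21.5 kcal/mol of electronic energy to distort partner A, the 10.2 kcal/mol of electronic energy to distort partner B and the electronic interaction energy of -11.6 kcal/mol between them add up to the barrier of 20.1 kcal/mol in electronic energy above the separated molecules at B3LYP-D3(BJ)/def2-SVP in the gas phase.

Two continuum treatments of the surroundings can be set beside this. Going from the gas phase to the SMD (solvation model based on density) continuum model of acetonitrile at B3LYP-D3(BJ)/def2-SVP, in electronic energy, lowers the barrier, counted from the separated molecules, by 1.4 kcal/mol. Going from the gas phase to the SMD (solvation model based on density) continuum model of toluene at B3LYP-D3(BJ)/def2-SVP, in electronic energy, moves the barrier, counted from the separated molecules, by 0.5 kcal/mol, which counts as about the same.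

The last question on the height is how it depends on the method. Keeping the structures of the saddle point and of the minima on both sides as B3LYP-D3(BJ)/def2-SVP gave them, the barrier in electronic energy above the separated molecules in the gas phase is 20.1 kcal/mol at B3LYP-D3(BJ)/def2-SVP, 26.9 kcal/mol at B3LYP/6-31G(d), 19.4 kcal/mol at B3LYP-D3(BJ)/6-31G(d), 22.9 kcal/mol at M06-2X/6-311+G(d,p) and 24.4 kcal/mol at ωB97M-V/def2-TZVP. The blind forecast of 10.0 kcal/mol for the barrier in electronic energy above the separated molecules at ωB97M-V/def2-TZVP//B3LYP-D3(BJ)/def2-SVP in the gas phase was 14.4 kcal/mol too low.

That leaves the look of the saddle point, and for the state of its bonds, bond orders are Wiberg bond orders in the IAO basis and charges are IAO charges, at B3LYP-D3(BJ)/def2-SVP. The new contacts carry an N4-C8 bond order of 0.31 at the transition state and an N5-C7 bond order of 0.26. Among the bonds of the partners, the structure has an N4-N2 bond order of 1.30, a C8-C7 bond order of 2.43 and an N5-N2 bond order of 1.36. Between the two molecules, partner A has given up 0.10 e of charge at the transition state, and partner B has taken up 0.10 e of charge at the transition state.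

The motion across the saddle point is a mode with a single imaginary frequency of 310i cm-1. Of the stretching of the two forming bonds in the imaginary mode, N4-C8 makes up 59%, and of the stretching of the two forming bonds in the imaginary mode, N5-C7 makes up 41%.

N4-C8 has made 29% of its change in bond order at the transition state, and N5-C7 has made 25% of its change in bond order. On average the two forming bonds stand at 27% of their change in bond order. N4-C8 and N5-C7 are about equally far along at the transition state, with a synchronicity of 0.93 at the transition state. Along the path the bonds change in one stage. The blind forecast that the transition state would be early holds: the saddle point is early.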